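You asked how these molecules compare, and the answer starts with their rings: each one is built from aromatic ring systems joined by one single bond between ring carbons. Both geometries and energies were obtained with OrbMol v2 (a neural network potential).

Molecule A, `COc1cc[c:8](-[c:6]2cn[n:9]([CH2:4]C)[c:2]2-[c:1]2[c:3](O)cc(O)c[cH:7]2)cc1`, joins a five-membered ring with adjacent nitrogens to a benzene ring through C2-C1. Around C2-C1 of molecule A, C6 bears an aryl ring, N9 bears a methylene carbon, C7 bears a hydrogen and C3 bears a hydroxy group. The aryl ring on C6 is a methoxyphenyl group, and the methylene carbon on N9 ends in a methyl group.

Molecule B, `Cc1c[c:10](O)[c:13](-[c:15]2[n:12](-[c:11]3ccc(S(N)(=O)=O)cc3)nc(C(F)(F)F)[cH:14]2)[cH:17]c1`, pairs the same kind of five-membered ring with a benzene ring, this time through C15-C13. Next to the axis of molecule B, N12 bears an aryl ring, C14 bears a hydrogen, C10 bears a hydroxy group and C17 bears a hydrogen. The aryl ring on N12 carries a sulfonamide group, a trifluoromethyl group sits on the five-membered ring, and a methyl group sits on the benzene ring.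

Molecule C, `COc1cc(C)cc2c(-c3cccc(N)c3)[cH:22][c:18](-[c:25]3[c:20]([OH:24])c4c(OC)cc(C)cc4c(-c4cccc(N)c4)[cH:23]3)[c:19](O)c12`, is a different build: two naphthalene units, each made of fused six-membered rings, joined through C25-C18. Around C25-C18 of molecule C, C23 bears a hydrogen, C20 bears a hydroxy group, C22 bears a hydrogen and C19 bears a hydroxy group. Each unit carries a methoxy group, a methyl group and an aminophenyl group as well.

Each shows a turn around the bond that joins two aromatic rings, through the plane. Before looking at any energy, work out which atoms meet on each edge. Going through the plane brings N9 of molecule A past C7 and C6 past C3. Going through the plane brings N12 of molecule B past C17 and C14 past C10. Going through the plane brings C20 of molecule C past C22 and C23 past C19.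

Now pair what those atoms carry. In molecule A, a methylene carbon meets a hydrogen on one edge, and an aryl ring meets a hydroxy group on the other. In molecule B, an aryl ring meets a hydrogen, and a hydrogen meets a hydroxy group. In molecule C, each edge sets a hydroxy group against a hydrogen.

Now track the geometry along the path. In the starting form the twist of one ring against the other of molecule A is about 65°, at the top of the barrier 1°, in the final form about 65°. The twist of one ring against the other of molecule B goes from about 55° in the starting form to 0° at the top of the barrier and to about 55° in the final form. The twist of one ring against the other of molecule C goes from about 55° in the starting form to 1° at the top of the barrier and to about 55° in the final form. A turn about C6-C8 of molecule A comes with the motion. N12-C11 of molecule B turns as well on the way. On the edge where N9 of molecule A faces C7, the closest contact at the top of the barrier is H4···H7 at 1.77 Å. Where N12 of molecule B passes C17, the nearest approach is C11···H17 at 2.28 Å. At the top of the barrier, where C20 of molecule C meets C22, O24···H22 is down to 1.91 Å.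

How do the barriers rank? Gas-phase electronic energy is meant, counted from the starting form. The computation gives a climb of 5.4 kcal/mol to the saddle point for molecule B. Each barrier comes from one starting conformer only. Beside it stand a saddle point 10.7 kcal/mol above the start for molecule C and a 16.9 kcal/mol barrier for molecule A. Each molecule has one located transition state here, and more may exist. The end minus the start of molecule A is 0.2 kcal/mol, too little to call one the lower. The end minus the start of molecule B is 0.1 kcal/mol, too little to call one the lower. The potential imitates ωB97M-V/def2-TZVPD. The end of molecule C lies at 0.0 kcal/mol against the start, which counts as level. The molecules differ in more than the groups next to the axis. Here, then, is the answer to your question. Ranked by rising barrier: molecule B, molecule C, molecule A.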